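`C1CC1[NH2+:5][BH3-:9].C1CC([N:2]=[CH2:1])C1`

What has to happen to H5-N5, B9-H9, H5-N2 and H9-C1 in `C1CC1[NH2+:5][BH3-:9].C1CC([N:2]=[CH2:1])C1>>C1CC1[NH:5][BH2:9].C1CC([NH:2][CH3:1])C1`?

As drawn, from left to right, this step is a transfer of two hydrogens from an amine borane to an imine.

Two bonds break, H5-N5 and B9-H9, and two form, H5-N2 and H9-C1. The amine borane is `[BH3-:9][NH2+:5]C1CC1`. Its nitrogen, N5, bears a cyclopropyl ring, two hydrogens, H5 among them, and the boron B9; N5 carries a formal positive charge and B9 a formal negative charge. B9 bears three hydrogens, H9 among them. The imine is `[CH2:1]=[N:2]C1CCC1`. Its nitrogen, N2, bears a cyclobutyl ring and is joined by a double bond to C1, a methylene end. The two hydrogens that move sit on neighbouring atoms of the amine borane, and they end on neighbouring atoms of the imine. C1-N2 drops to a single bond. The products are `[BH2:9][NH:5]C1CC1`, with one hydrogen left on N5, two on B9 and neither atom charged, and `[CH3:1][NH:2]C1CCC1`, in which N2 now bears the former H5 and C1 has become a methyl group holding the former H9.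

The class here is one where two molecules meet at the saddle point; the barriers stand above the separated molecules, and B3LYP-D3(BJ)/def2-SVP supplied energies, geometries and harmonic frequencies, for ideal gases at 298.15 K, 1 atm each. From electronic to Gibbs free energy a barrier adds three changes: zero-point energy, thermal enthalpy, and entropy times minus the temperature. This step has an electronic barrier of 4.5 kcal/mol; in free energy it stands at 14.9 kcal/mol: a correction of +10.4 kcal/mol. +12.9 kcal/mol is the entropy term by itself: where two molecules moved and turned freely, one unit does so at the saddle point, and the rest has become vibration. Over 122 counted steps of the class: a median correction of +10.4 kcal/mol, +9.2 kcal/mol to +11.7 kcal/mol for four in five; this step's correction lies inside that range. With 10.4 kcal/mol added, the electronic barrier met the barrier in free energy within 1.3 kcal/mol in at least four of five counted steps; the same serves for a further step of the class. For this step the sum is 14.9 kcal/mol, the computed barrier 14.9 kcal/mol: a gap of 0.0 kcal/mol, inside the margin.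

How often such an estimate holds was counted on some computed cases of the class; for further cases it may hold less often.

This step's electronic barrier is better taken from ωB97M-V/def2-TZVP, which on the same geometries gives 12.5 kcal/mol.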